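I begin with what the forecaster could see. It had the structures, the list of changing bonds, the level and the medium. It had no number from the calculation. I take the same seat and look at the drawing.

The step as drawn is `[C-:9]#[O+:6].[H]/N=[C:5](\C)[N:4]=[C:7]=N>>[H]/N=[C:7]([N:4]=[C:9]=[O:6])/[C:5](C)=N/[H]`. Partner A is `[C-:9]#[O+:6]`, which bears O6 and C9, and partner B is `[H]/N=[C:5](\C)[N:4]=[C:7]=N`, which bears N4, C5 and C7.

Now I read the atoms. In partner B, N4 is bonded to C5 and C7. C5 carries a methyl group and an imine nitrogen. C7 stands between N4 and a second nitrogen. In the product, N4 sits between C7 and C9, and O6 stays on C9. C5 now hangs on C7. So N4-C9 forms, C7-C5 forms and C5-N4 breaks. Two bonds form, one breaks, and nothing leaves. I commit to that count.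

The forecaster pictured one cyclic move. It reasoned that C5 would migrate from N4 to C7 while N4 would use the freed electron density to bind C9. It thought the imine nitrogen on C5 would ease the shift. It judged that C7 would readily accept the migrating carbon. It reasoned that partner A would be a poor nucleophile and a poor electrophile. It expected the N4-C9 bond to cost considerable reorganization. From those pulls it guessed a barrier for the unassisted thermal step. The forecaster reasoned that breaking and forming would run together. It expected the product to lie below the reactants, with its new carbon-carbon bond and its isocyanate group. It concluded that the transition state should be central. It expected C5-N4 to be stretched beyond a normal single bond yet short of broken. It expected N4-C9 to be longer than the final bond yet partly formed.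

Now I leave the forecast and go to the calculation. The saddle point comes with a single imaginary frequency of 749i cm-1. The optimised structure has an N4-C9 distance of 1.82 Å at the transition state, and the forecast of 1.85 Å for N4-C9 came out 0.03 Å too long, which counts as a hit.

The breaking bond is my next stop. It starts from a C5-N4 distance of 1.41 Å at the reactant end of the path. Then comes a C5-N4 distance of 1.96 Å at the transition state. The forecast of 1.95 Å for C5-N4 came out 0.01 Å too short, which counts as a hit.

The new carbon-carbon link shows a C7-C5 distance of 1.76 Å, then a C7-C5 distance of 1.51 Å at the product end of the path.

I want bond orders now. The bond orders are of Wiberg's kind, in the IAO basis and the charges are IAO charges, at B3LYP-D3(BJ)/def2-SVP. The saddle point carries N4-C9 with a bond order of 0.59 at the transition state, C7-C5 with a bond order of 0.49 and C5-N4 with a bond order of 0.30. The two other bonds on my list have C9-O6 with a bond order of 2.33 and C7-N4 with a bond order of 1.57.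

How far has each bond come? N4-C9 has covered 32% of the way to its product bond order, and C7-C5 has covered 51% of the way to its product bond order. For the breaking bond, C5-N4 has covered 72% of the way to its product bond order. On average the three forming and breaking bonds stand at 51% of their change in bond order. On the shape of the saddle point, the blind forecast that the transition state would be central holds: the transition state is central. Along the path the bonds change in one stage, and along the path C5-N4 changes before N4-C9.

Which share of the motion belongs to each bond? N4-C9 makes up 64% of the stretching of the three forming and breaking bonds in the imaginary mode, and C5-N4 makes up 24% of the stretching of the three forming and breaking bonds in the imaginary mode. C7-C5 makes up 12% of the stretching of the three forming and breaking bonds in the imaginary mode.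

Then the orbitals of the two partners. Partner B has the HOMO of partner B at -7.2 eV at B3LYP-D3(BJ)/def2-SVP, and partner A has the LUMO of partner A at -0.8 eV at B3LYP-D3(BJ)/def2-SVP. The gap from the HOMO of partner B to the LUMO of partner A at B3LYP-D3(BJ)/def2-SVP, 6.4 eV, is smaller than the gap from the HOMO of partner A to the LUMO of partner B at B3LYP-D3(BJ)/def2-SVP, 9.5 eV. On charge, partner A has given up 0.03 e of charge at the transition state, and partner B has taken up 0.03 e of charge at the transition state.

One question remains: how high is the climb? Unless something else is named, an energy here is an electronic energy at M06-2X/def2-TZVP on geometries from B3LYP-D3(BJ)/def2-SVP in the gas phase, and a barrier is counted from the separated molecules. The calculation gives a barrier of 75.6 kcal/mol in electronic energy above the separated molecules at M06-2X/def2-TZVP//B3LYP-D3(BJ)/def2-SVP in the gas phase. The blind forecast of 34.0 kcal/mol for the barrier in electronic energy above the separated molecules at M06-2X/def2-TZVP//B3LYP-D3(BJ)/def2-SVP in the gas phase came out 41.6 kcal/mol too low.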